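`CS[c:2]1o[cH:9][cH:1][cH:6]1.C/[CH:7]=[CH:8]\C#N`

Exam question: in the cycloaddition of a furan bearing a group on C2 to the nitrile `C/C=C\C#N`, which quantities change from member to member along with the barrier?

The position that varies is C2 of the furan, and four groups are tried there: methylthio in `CSc1ccco1`, bromo in `Brc1ccco1`, methoxy in `COc1ccco1` and chloro in `Clc1ccco1`. The partner stays the same throughout. All four members run the same reaction, and the methylthio member serves as the example: `CS[c:2]1o[cH:9][cH:1][cH:6]1.C/[CH:7]=[CH:8]\C#N>>CS[C@:2]12O[C@H:9]([CH:1]=[CH:6]1)[C@H:7](C)[C@@H:8]2C#N`.

Two new single bonds form, C2-C8 and C9-C7, and no bond breaks. At the transition state the reacting atoms form a ring of six atoms. C6-C1 rises to a double bond, while C2-C6, C1-C9 and C8-C7 each drop to a single bond. The furan oxygen stays bonded to C2 and to C9 and ends up as a bridge across the new six-membered ring.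

What differs sits on a reacting atom. The varied group is bonded directly to C2, the furan carbon that takes up the new bond to C8, and C9, at the other end of the diene unit, carries a hydrogen in every member. C8 carries the cyano group and C7 the methyl group. As drawn, the members fall into two pairs. In the methoxy and methylthio members the atom on C2 is oxygen in one and sulfur in the other, and that atom carries a methyl group; in the bromo and chloro members a single halogen atom sits on C2 and carries no other atom.

How high is the barrier in each member, and how do the pairs compare? The level is ωB97M-V/def2-TZVP//B3LYP-D3(BJ)/def2-SVP in the gas phase and the energies are given in electronic energy, unless something else is named; a barrier is counted from the separated molecules. The lowest barrier in electronic energy above the separated molecules at ωB97M-V/def2-TZVP//B3LYP-D3(BJ)/def2-SVP in the gas phase in the series is 17.4 kcal/mol, for the methoxy member. For two of the others, the barrier in electronic energy above the separated molecules at ωB97M-V/def2-TZVP//B3LYP-D3(BJ)/def2-SVP in the gas phase for the bromo member, 20.5 kcal/mol, is higher than that for the methylthio member, 19.4 kcal/mol. The remaining member has a barrier of 20.4 kcal/mol in electronic energy above the separated molecules at ωB97M-V/def2-TZVP//B3LYP-D3(BJ)/def2-SVP in the gas phase for the chloro member. Across the series the calculation gives a range of 3.1 kcal/mol between the lowest and the highest value of the barrier in electronic energy above the separated molecules at ωB97M-V/def2-TZVP//B3LYP-D3(BJ)/def2-SVP in the gas phase in the series.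

Does the reaction energy change along with the barrier? In rising order of the reaction energy in electronic energy between the separate, relaxed molecules of the two sides at ωB97M-V/def2-TZVP//B3LYP-D3(BJ)/def2-SVP in the gas phase: the methoxy member, -15.9 kcal/mol; the chloro member, -14.5 kcal/mol, and the bromo member, -14.4 kcal/mol, and the methylthio member, -13.7 kcal/mol, about the same.

The next questions concern the charges and the progress of the bonds at the transition state. The bond orders are of Wiberg's kind, in the IAO basis and the charges are IAO charges, at B3LYP-D3(BJ)/def2-SVP. Where on the path does the transition state lie? The transition state is central in all four members. How much charge sits on C8, the atom bearing the cyano group? In rising order of the charge on C8 at the transition state: the methoxy member, -0.29 e; the methylthio member, -0.26 e; the bromo member, -0.23 e, and the chloro member, -0.23 e, about the same. And on C2, the atom that carries the varied group? The optimised structures have C2 with a charge of 0.41 e at the transition state of the methoxy member and C2 with a charge of 0.17 e at the transition state of the chloro member. The other two members carry C2 with a charge of 0.12 e at the transition state of the bromo member and C2 with a charge of 0.10 e at the transition state of the methylthio member.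

In the methoxy and methylthio members, which of the two new bonds has come further? At the transition state of the methoxy member, C2-C8 is less advanced than C9-C7, and C9-C7 is further along than C2-C8 at the transition state of the methylthio member.

What remains is the distances of the two new bonds at the transition state, one bond at a time. Take C2-C8, at the end that bears the varied group. In rising order of the length of C2-C8 at the transition state: the bromo member, 2.28 Å, and the chloro member, 2.28 Å, about the same; the methylthio member, 2.39 Å, and the methoxy member, 2.40 Å, about the same. Does this distance go along with the barrier?

Among the four members, in every pair that differs in both, the lower barrier in electronic energy above the separated molecules at ωB97M-V/def2-TZVP//B3LYP-D3(BJ)/def2-SVP in the gas phase goes with the longer C2-C8 distance at the transition state; in one further pair the barrier differs though that distance does not.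

The other new bond is C9-C7, between the carbon next to the furan oxygen and the carbon with the methyl group. In rising order of the length of C9-C7 at the transition state: the methylthio member, 1.89 Å, and the methoxy member, 1.90 Å, about the same; the bromo member, 1.98 Å, and the chloro member, 1.98 Å, about the same. Does this second distance go along with the barrier?

Among the four members, in every pair that differs in both, the lower barrier in electronic energy above the separated molecules at ωB97M-V/def2-TZVP//B3LYP-D3(BJ)/def2-SVP in the gas phase goes with the shorter C9-C7 distance at the transition state; in one further pair the barrier differs though that distance does not.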